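Which bonds change when this chlorinated triene closes to a ring, and how high is the barrier?

Look at the groups in the drawing: a chlorine atom on an inner carbon of the chain, a methylene group at each end, and hydrogens on the carbons between: `Cl[C:7](/[CH:3]=[CH:1]\[CH:5]=[CH2:8])=[CH2:6]>>Cl[C:7]1=[CH:3][CH:1]=[CH:5][CH2:8][CH2:6]1`. As drawn, from left to right, this step is a 6 pi electrocyclic ring closure.

The reactant is an open chain of six carbons, running C6, C7, C3, C1, C5, C8, with double bonds at C7-C6, C1-C3 and C8-C5. C6 and C8 are the two methylene ends, each with two hydrogens. C7 stands next to C6 and bears the chlorine. C3, C1 and C5 bear one hydrogen each, so the chlorine is the one substituent on the chain, one atom in from the C6 end. At the central double bond, C1-C3, the drawing places C7 and C5 on the same side.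

Now follow the bonds. C8-C6 forms between the two methylene ends. C7-C6 drops to a single bond, and so do C1-C3 and C8-C5. C3-C7 rises to a double bond, and C5-C1 rises to a double bond. Every hydrogen stays on its carbon as drawn, and the chlorine is on C7 on both sides of the arrow.

What is new in the product is the ring: six carbons, closed by C8-C6. C6 and C8 are now neighbouring ring methylene groups, and C7 bears the chlorine on a double bond to C3.

The geometries come from B3LYP-D3(BJ)/def2-SVP; the barriers, electronic energies in the gas phase, count from the reactant at its lowest located minimum. From B3LYP-D3(BJ)/def2-SVP to ωB97M-V/def2-TZVP this step's barrier goes from 25.5 kcal/mol to 26.9 kcal/mol: by +1.4 kcal/mol. Of its class 171 steps are computed alike: for them that move has a median of +1.8 kcal/mol, and eight of ten lie between +1.0 kcal/mol and +3.1 kcal/mol: this step lies inside that span. The barrier at B3LYP-D3(BJ)/def2-SVP with the class's median added came within 1.3 kcal/mol of the barrier at ωB97M-V/def2-TZVP in eight of ten or more of these steps: allow for as much on a next step of the class. For this step too the sum came within the allowance: 27.3 kcal/mol, 0.4 kcal/mol from its barrier at ωB97M-V/def2-TZVP.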